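`CC[C:2](=[O:1])[C@:8]([O-:5])([O:7]C)[CH:9]1CCC1`

On the board we have two bonds to deal with: C9-C2 forms and C8-C9 breaks in `CC[C:2](=[O:1])[C@:8]([O-:5])([O:7]C)[CH:9]1CCC1>>CC[C@@:2]([O-:1])([C:8](=[O:5])[O:7]C)[CH:9]1CCC1`. The step drawn here, read from left to right, is a 1,2-shift of a carbon group in the alkoxide adduct of an aliphatic 1,2-diketone, the migration step of the benzilic ester rearrangement.

Let us read the two ends slowly. The group on the move is a ring of four carbons. Its point of attachment is C9. On the left, C8 carries O5, which has the formal negative charge, and the methoxy group through O7, while C2 carries the ethyl group and the carbonyl oxygen O1. On the right, the formal negative charge stands on O1. O5-C8 rises to a double bond, and C2-O1 drops to a single bond.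

So we have one saddle point between these two structures, and we ask three things. How high is it? Does its height depend on the kind of energy we quote? From which minimum do we count?

We fix our convention here: unless something else is named, barriers are counted from the reactant at its lowest located minimum and given in electronic energy, in a conductor-like polarizable continuum model of water, at ωB97M-V/def2-TZVP//B3LYP-D3(BJ)/ma-def2-SVP (with p functions on hydrogen); the geometries were optimised in that medium too. We start from the bare number, and for this saddle point the calculation gives a barrier of 25.2 kcal/mol at ωB97M-V/def2-TZVP//B3LYP-D3(BJ)/ma-def2-SVP (with p functions on hydrogen) in a conductor-like polarizable continuum model of water, in electronic energy, above the reactant at its lowest located minimum.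

Now we go through the kinds of energy one at a time. With the vibrational zero point included, we write a barrier of 24.4 kcal/mol at ωB97M-V/def2-TZVP//B3LYP-D3(BJ)/ma-def2-SVP (with p functions on hydrogen) in a conductor-like polarizable continuum model of water, in electronic energy with zero-point energy, above the reactant at its lowest located minimum. The next entry on our board is a barrier of 24.2 kcal/mol at ωB97M-V/def2-TZVP//B3LYP-D3(BJ)/ma-def2-SVP (with p functions on hydrogen) in a conductor-like polarizable continuum model of water, in enthalpy, above the reactant at its lowest located minimum. Going from electronic energy to enthalpy at B3LYP-D3(BJ)/ma-def2-SVP (with p functions on hydrogen) in a conductor-like polarizable continuum model of water moves the barrier, counted from the reactant at its lowest located minimum, by 1.0 kcal/mol: the two values count as about the same.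

The free energy of activation is the Gibbs energy of the transition state minus that of the starting minimum, the quantity that enters a rate constant. Our first value of this kind is a barrier of 25.2 kcal/mol at ωB97M-V/def2-TZVP//B3LYP-D3(BJ)/ma-def2-SVP (with p functions on hydrogen) in a conductor-like polarizable continuum model of water, in free energy (harmonic, 1 atm), above the reactant at its lowest located minimum. Treating the low modes after Grimme, we write a barrier of 24.8 kcal/mol at ωB97M-V/def2-TZVP//B3LYP-D3(BJ)/ma-def2-SVP (with p functions on hydrogen) in a conductor-like polarizable continuum model of water, in free energy (low modes after Grimme, 1 atm), above the reactant at its lowest located minimum. Next we change the standard state, and the calculation has a barrier of 25.2 kcal/mol at ωB97M-V/def2-TZVP//B3LYP-D3(BJ)/ma-def2-SVP (with p functions on hydrogen) in a conductor-like polarizable continuum model of water, in free energy (harmonic, 1 M), above the reactant at its lowest located minimum. With both choices made together, we reach a barrier of 24.8 kcal/mol at ωB97M-V/def2-TZVP//B3LYP-D3(BJ)/ma-def2-SVP (with p functions on hydrogen) in a conductor-like polarizable continuum model of water, in free energy (low modes after Grimme, 1 M), above the reactant at its lowest located minimum.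

Where else can the count begin? The path has a minimum of its own at its reactant end, and from there we read a barrier of 24.9 kcal/mol at ωB97M-V/def2-TZVP//B3LYP-D3(BJ)/ma-def2-SVP (with p functions on hydrogen) in a conductor-like polarizable continuum model of water, in electronic energy, above the minimum at the reactant end of the path.

And where does the step lead? The step has a -5.1 kcal/mol reaction energy at B3LYP-D3(BJ)/ma-def2-SVP (with p functions on hydrogen) in a conductor-like polarizable continuum model of water, in electronic energy, between the minima at the two ends of the path. The step has a -5.1 kcal/mol reaction energy at ωB97M-V/def2-TZVP//B3LYP-D3(BJ)/ma-def2-SVP (with p functions on hydrogen) in a conductor-like polarizable continuum model of water, in electronic energy, between the minima at the two ends of the path.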